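Two new bonds have to be made in `O=[C:7]=[CH:4]Cl.O=[C:1]=[CH:6]C(F)(F)F>>O=[C:7]1[C@H:4](Cl)[C:1](=O)[C@H:6]1C(F)(F)F`: C4-C1 forms and C7-C6 forms, while C4-C7 drops to a single bond and C6-C1 drops to a single bond. The step drawn here, read from left to right, is a [2+2] cycloaddition of two ketenes to a cyclobutane-1,3-dione. The first molecule, `O=[C:7]=[CH:4]Cl`, is chloroketene. In it C7 has two double bonds, one to oxygen and one to C4, and C4 carries one hydrogen and one chlorine. The second molecule, `O=[C:1]=[CH:6]C(F)(F)F`, is trifluoromethylketene. Here C1 has two double bonds, one to oxygen and one to C6, and C6 carries one hydrogen and the trifluoromethyl group. Neither molecule bears a formal charge. The new connections run crosswise between the two molecules: the chlorine-bearing carbon C4 is joined to C1, the carbon with an oxygen in the other molecule, and the carbon C6, which bears the trifluoromethyl group, is joined to C7. Each new bond thus links a substituted carbon of one ketene to the oxygen-bearing carbon of the other. No atom is lost, and both carbon-oxygen double bonds remain as drawn. The bonds to hydrogen, to chlorine and within the trifluoromethyl group also remain as drawn. The product, `O=[C:7]1[C@H:4](Cl)[C:1](=O)[C@H:6]1C(F)(F)F`, is new in its four-membered carbon ring, in which the ketone carbons C7 and C1 stand opposite each other, as do C4 and C6. C4 and C6 each now bear two ring bonds and are stereocentres as drawn. B3LYP-D3(BJ)/def2-SVP for energies, geometries and harmonic frequencies alike, ideal gases at 298.15 K and 1 atm each; in this class two molecules meet at the saddle point, and barriers count from the separated molecules. The Gibbs free energy of activation is the electronic barrier plus the changes in zero-point energy and thermal enthalpy, plus the entropy term, which is minus the temperature times the change in entropy. This reaction's barrier: 16.4 kcal/mol in electronic energy, 29.8 kcal/mol in free energy; the correction is +13.4 kcal/mol. By itself the entropy term is +12.7 kcal/mol: two molecules that moved freely are one unit at the saddle point, and that motion is now vibration. In the 99 reactions counted for this class the median correction is +13.8 kcal/mol, four in five from +12.9 kcal/mol to +14.7 kcal/mol; here it lies inside that range. Adding 13.8 kcal/mol to the electronic barrier of each of these reactions gave the one in free energy to within 0.9 kcal/mol in at least four cases in five: the margin to keep. For this reaction the sum is 30.2 kcal/mol, the computed barrier 29.8 kcal/mol: a gap of 0.4 kcal/mol, inside the margin.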